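`[H]/N=C(\C#N)[C@@H:7]1[C-:4](C)[N@@H+:5]1C`

Methyl groups sit on C4 and N5, and an imine carbon carrying a cyano group sits on C7, in the step `[H]/N=C(\C#N)[C@@H:7]1[C-:4](C)[N@@H+:5]1C>>[H]/N=C(C#N)/[CH:7]=[C:4](\C)[NH:5]C`. The bonds that change in this step: a carbon-nitrogen bond breaks and a carbon-carbon single bond becomes a double bond; the members of its class, steps that start from one molecule, drawn from a public data set and recomputed here, share this pattern. The sorting looks at the changing bonds and at which of them share an atom, at nothing beyond in the molecule; the members hold up to 10 non-hydrogen atoms. The reactant is a three-membered ring of C7, C4 and N5. C4 bears the formal negative charge and no hydrogen, while N5 bears the formal positive charge and one hydrogen, so the two charges stand on adjacent ring atoms and the molecule is neutral overall. C7 carries one hydrogen. The imine nitrogen outside the ring carries a hydrogen as well, and the imine carbon is joined to C7 and to the cyano group. The reacting atoms form a ring of three atoms at the saddle point. N5-C7 breaks and the ring opens. C4-C7 rises to a double bond. The product is an open chain whose new double bond joins C7 and C4; C4 now bears N5 as a neutral amine nitrogen, and neither formal charge remains. Geometries from B3LYP-D3(BJ)/def2-SVP; on them electronic energies in the gas phase, barriers from the minimum at the reactant end of the path. The barrier of this step: 16.1 kcal/mol at M06-2X/def2-TZVP; 15.4 kcal/mol at ωB97M-V/def2-TZVP; the move, -0.7 kcal/mol. The 87 steps of its class computed alike show -0.9 kcal/mol in the median for that change, eight of ten between -1.5 kcal/mol and -0.3 kcal/mol: this step lies inside that span. An estimate for a next step of the class computed alike: its barrier at M06-2X/def2-TZVP and the class's median on top, 0.6 kcal/mol either way, for the barrier at ωB97M-V/def2-TZVP; eight of ten or more of the counted steps bear that out. Left as it stands, this step's 16.1 kcal/mol at M06-2X/def2-TZVP lies 0.7 kcal/mol from its barrier at ωB97M-V/def2-TZVP; adding the median gives 15.2 kcal/mol and leaves 0.2 kcal/mol: within the allowance. The 87 steps counted include this step.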